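I need the bonds made and broken in `C/[C:4](O)=[CH:7]/[C-:1]=[NH2+:6]>>C[CH:4](O)[C:7]#[C:1][NH2:6]`. C4-H7 forms. C7-H7 breaks. So H7 leaves C7 and lands on C4, its direct neighbour. That is the hydrogen shift. The rest of the step is bookkeeping on the heavy atoms. N6-C1 drops to a single bond. C4-C7 drops to a single bond. C7-C1 rises to a triple bond. I check the ends. C4 carries a methyl group and a hydroxyl group on both sides, and it picks up H7. The drawn reactant has a plus charge on N6 and a minus charge on C1. The drawn product has no formal charges, and N6 is an amino group on the alkyne.

At the saddle point, C4, C7 and H7 make a ring of three atoms. N6-C1 lies outside that ring.

Now the structures I work with. The saddle point and the minima on both sides were optimised at B3LYP-D3(BJ)/def2-SVP. Every other level here is a single point on those structures.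

Three questions stand open. How high is the barrier? What does the reaction energy come to? How far do these numbers differ from level to level?

I need an energy now. The level is B3LYP-D3(BJ)/def2-SVP in the gas phase and the energies are given in electronic energy, unless something else is named; a barrier is counted from the minimum at the reactant end of the path. The hydrogen shift comes with a barrier in electronic energy above the minimum at the reactant end of the path at B3LYP-D3(BJ)/def2-SVP in the gas phase that comes to 61.1 kcal/mol. The step as a whole carries a reaction energy of 11.8 kcal/mol in electronic energy between the minima at the two ends of the path at B3LYP-D3(BJ)/def2-SVP in the gas phase.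

My next question is the dispersion term. How far does it move the barrier? At B3LYP-D3(BJ)/def2-SVP, in electronic energy, the D3(BJ) dispersion term moves the barrier, counted from the minimum at the reactant end of the path, by 0.4 kcal/mol, which counts as about the same.

I take the single point with that term gone. It has a barrier in electronic energy above the minimum at the reactant end of the path at B3LYP/def2-SVP//B3LYP-D3(BJ)/def2-SVP in the gas phase that comes to 60.7 kcal/mol. Beside it stands a reaction energy of 11.0 kcal/mol in electronic energy between the minima at the two ends of the path at B3LYP/def2-SVP//B3LYP-D3(BJ)/def2-SVP in the gas phase.

One level remains, with another functional and another basis set. On the same structures the calculation arrives at a barrier in electronic energy above the minimum at the reactant end of the path at ωB97M-V/def2-TZVP//B3LYP-D3(BJ)/def2-SVP in the gas phase that comes to 59.9 kcal/mol. For the whole step I write down a reaction energy of 7.3 kcal/mol in electronic energy between the minima at the two ends of the path at ωB97M-V/def2-TZVP//B3LYP-D3(BJ)/def2-SVP in the gas phase.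

I close with the shift against the geometry's own level. Set against B3LYP-D3(BJ)/def2-SVP, ωB97M-V/def2-TZVP//B3LYP-D3(BJ)/def2-SVP lowers the barrier, counted from the minimum at the reactant end of the path, by 1.2 kcal/mol, both in electronic energy in the gas phase.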